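Let us begin with what the forecaster had in front of it: the two structures, the bonds that change, the level, the medium and the question. It had no number of the calculation, no length, no energy and no charge.

We put the step on the board: `O=C1CC[N+:8](=[CH2:4])[N-:5]1.Fc1cc(F)cc([C:2]#[CH:1])c1>>O=C1CC[N:8]2[CH2:4][C:2](c3cc(F)cc(F)c3)=[CH:1][N:5]12`. The step drawn here, read from left to right, is a 1,3-dipolar cycloaddition of an azomethine imine to an alkyne. Partner A is `[CH2:4]=[N+:8]1CCC(=O)[N-:5]1`, which bears C4, N5 and N8, and partner B is `[CH:1]#[C:2]c1cc(F)cc(F)c1`, which bears C1 and C2.

We read the drawing slowly. Partner A is built on a five-membered ring. N8 is bonded to N5 in that ring, and it carries the methylene carbon C4 outside the ring. N5 is the ring nitrogen next to the carbonyl group and bears the formal negative charge, while N8 bears the formal positive one. In partner B, C1 is the terminal carbon of the triple bond, with its hydrogen, and C2 carries the ring with two fluorine atoms. Two bonds form, C4-C2 and N5-C1. C4-N8 is drawn double in partner A and single in the product, and C2-C1 is drawn triple in partner B and double in the product. In the product, two five-membered rings share the nitrogen-nitrogen bond.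

Now we follow the forecaster. The forecaster reasoned, mistakenly, that nitrogen-carbon bonds would run longer than carbon-carbon bonds at comparable progress, when as a rule they run shorter. It argued that the aryl group on C2 would also steer charge toward C4-C2. From these two points one would expect C4-C2 to be the shorter distance at the transition state and N5-C1 the longer. The forecaster reasoned that two pi bonds would become two sigma bonds and that the step would be strongly exothermic. It concluded that the transition state should be early, with the partners still well separated. The forecaster reasoned from the electron-poor aryl group and the cyclic, preorganized partner A toward a figure for the barrier above the separated molecules.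

Now we turn to the optimised saddle point. It has a single imaginary frequency of 400i cm-1. In that mode C4-C2 makes up 63% of the stretching of the two forming bonds in the imaginary mode, and N5-C1 makes up 37% of the stretching of the two forming bonds in the imaginary mode.

We take the distances one at a time. The structure has a C4-C2 distance of 2.29 Å at the transition state. The forecast of 2.20 Å for C4-C2 turned out 0.09 Å too short, which counts as a hit. On the nitrogen side the calculation has an N5-C1 distance of 2.09 Å. The forecast of 2.45 Å for N5-C1 turned out 0.36 Å too long. For scale, the path ends with a C4-C2 distance of 1.52 Å at the product end of the path and an N5-C1 distance of 1.38 Å.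

We need one more yardstick. Bond orders are Wiberg bond orders in the IAO basis and charges are IAO charges, at B3LYP-D3(BJ)/def2-SVP. The saddle point has C4-C2 with a bond order of 0.28 at the transition state and N5-C1 with a bond order of 0.35. The two drawn multiple bonds stand at C4-N8 with a bond order of 1.43 and C2-C1 with a bond order of 2.44. Along the path from end to end, C4-C2 stands at 28% of its change in bond order, and N5-C1 stands at 31% of its change in bond order. N5-C1 and C4-C2 are about equally far along at the transition state, and the two forming bonds have made 29% of their change in bond order on average at the transition state. The blind forecast that the transition state would be early holds: this is an early transition state. The path has a single stage, and along the path C4-C2 and N5-C1 change together.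

We look at the two ends of partner A as well. N5 has -0.34 e on N5 at the reactant end of the path and then -0.27 e on N5 at the transition state. At the methylene end, C4 has -0.22 e on C4 at the reactant end of the path and then -0.16 e on C4 at the transition state.

We still owe the energy of all this. Energies are given in electronic energy at ωB97M-V/def2-TZVP//B3LYP-D3(BJ)/def2-SVP in the gas phase and a barrier is counted from the separated molecules, unless something else is named. The step as a whole comes with a reaction energy of -60.2 kcal/mol between the separate, relaxed molecules of the two sides, in electronic energy at ωB97M-V/def2-TZVP//B3LYP-D3(BJ)/def2-SVP in the gas phase. What does the saddle point cost the partners? The electronic distortion energy of partner A at B3LYP-D3(BJ)/def2-SVP in the gas phase, 10.9 kcal/mol, and that of partner B, 10.3 kcal/mol, are about the same. Against this stands an electronic interaction energy of -15.3 kcal/mol between the two distorted partners at the transition state at B3LYP-D3(BJ)/def2-SVP in the gas phase.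

We also write down the frontier orbitals. Partner A has the HOMO of partner A at -6.2 eV at B3LYP-D3(BJ)/def2-SVP and the LUMO of partner A at -1.7 eV at B3LYP-D3(BJ)/def2-SVP. Partner B has the HOMO of partner B at -7.0 eV at B3LYP-D3(BJ)/def2-SVP and the LUMO of partner B at -1.5 eV at B3LYP-D3(BJ)/def2-SVP. The gap from the HOMO of partner A to the LUMO of partner B at B3LYP-D3(BJ)/def2-SVP, 4.7 eV, is smaller than the gap from the HOMO of partner B to the LUMO of partner A at B3LYP-D3(BJ)/def2-SVP, 5.3 eV.

That leaves the height of the climb. In the calculation, keeping the structures of the saddle point and of the minima on both sides as B3LYP-D3(BJ)/def2-SVP gave them, the barrier in electronic energy above the separated molecules in the gas phase is 5.8 kcal/mol at B3LYP-D3(BJ)/def2-SVP, 5.4 kcal/mol at B3LYP-D3(BJ)/6-31G(d), 7.1 kcal/mol at M06-2X/6-31G(d), 11.8 kcal/mol at ωB97X-D/def2-TZVP and 9.6 kcal/mol at ωB97M-V/def2-TZVP. The blind forecast of 17.0 kcal/mol for the barrier in electronic energy above the separated molecules at ωB97M-V/def2-TZVP//B3LYP-D3(BJ)/def2-SVP in the gas phase turned out 7.4 kcal/mol too high.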